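In `FC(F)(F)Oc1co[c:1]([N:5]=[N+:9]=[N-:4])[n:2]1>>FC(F)(F)Oc1co[c:1]2[n:5][n:9][n:4][n:2]12`, which bonds have to be made and broken, and between which labelled atoms?

As drawn, from left to right, this step is an azide-tetrazole ring closure.

Let us take it slowly, from the drawing. N2-N4 is the new bond, and it is the one bond to be made; the drawing has no bond that breaks. Written with localised bonds, the product also has a C1-N5 that rises to a double bond, and a C1-N2 and an N5-N9 that each drop to a single bond.

On the left stands an oxazole, a five-membered ring of one oxygen, one nitrogen and three carbons, with a trifluoromethoxy group on one ring carbon and an azide group on another. That azide group hangs from C1, which also carries the ring oxygen. Its chain runs from N5 through N9, which bears the formal positive charge, to N4, the open end, which bears the formal negative charge. N2 is the ring nitrogen beside C1, and its other neighbour is the ring carbon with the trifluoromethoxy group.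

On the right stands a bicycle of two five-membered rings sharing one edge: the oxazole ring and a new tetrazole ring of four nitrogens and one carbon. Here N2 has three ring bonds, and the formal charges of N9 and N4 are gone.

Each reaction energy is taken between the reactant and the product, each at its lowest located minimum; the geometries come from B3LYP-D3(BJ)/def2-SVP and stay the same at both levels; the comparison is of electronic energies in the gas phase.

The reaction energy of this step is 22.9 kcal/mol at B3LYP/def2-SVP, 21.7 kcal/mol at B3LYP-D3(BJ)/def2-SVP: a shift of -1.2 kcal/mol.

For this class (401 counted steps), shifts run from -1.2 kcal/mol to -0.3 kcal/mol in eight cases of ten, with a median of -0.8 kcal/mol; this step, one of those counted, lies at the lower end of that span.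

For a further step of this class, the estimate of the reaction energy at B3LYP-D3(BJ)/def2-SVP is the value at B3LYP/def2-SVP less 0.8 kcal/mol, usually to within 0.5 kcal/mol (how far that span reaches from its median); that margin is on the change of level alone.

Applied to this step, the rule turns 22.9 kcal/mol into 22.1 kcal/mol (less 0.8 kcal/mol); the calculation at B3LYP-D3(BJ)/def2-SVP has 21.7 kcal/mol; the difference, 0.4 kcal/mol, is inside the margin.

How often such an estimate holds was counted on some computed cases of the class; for further cases it may hold less often.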